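Question: for the addition of `C[CH:7]=[C:2]=O` to `N[C:5](=[O:1])O`, giving `C[C@H]1C(=O)O[C@@]1(N)O`, how does the barrier change when the level of theory is changed while the structures are kept?

At the saddle point the reacting atoms C7, C2, O1 and C5 form a ring of four atoms. The labelled reaction is `C[CH:7]=[C:2]=O.N[C:5](O)=[O:1]>>C[C@H:7]1[C:2](=O)[O:1][C@@:5]1(N)O`. In the ketene `C[CH:7]=[C:2]=O`, C7 carries the methyl group and a hydrogen, and it is drawn with a double bond to C2, which in turn is doubly bonded to its own oxygen. In `N[C:5](O)=[O:1]`, C5 carries an amino group and a hydroxyl group and is drawn with a double bond to O1. Two bonds must be made. C7-C5 forms, joining the two carbon atoms that end up as the stereocentres of the product. C2-O1 forms, which turns the ketene carbon into the carbonyl carbon of a ring ester. Within the ketene, C7-C2 drops to a single bond. Within the other molecule, C5-O1 drops to a single bond. The amino group, the hydroxyl group and the methyl group are carried along unchanged, and the carbonyl oxygen on C2 stays doubly bonded as drawn.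

The structures tell which bonds change. They leave two things open. How high is the barrier? By how much does its value move when another functional or basis set is applied?

An energy needs a convention: the level is B3LYP-D3(BJ)/def2-SVP in the gas phase and the energies are given in electronic energy, unless something else is named; a barrier is counted from the separated molecules. The geometries were optimised at B3LYP-D3(BJ)/def2-SVP, and every other level is a single point on them. For the height of the climb, the calculation gives the following: with the saddle point and the minima on both sides kept as optimised at B3LYP-D3(BJ)/def2-SVP, the barrier in electronic energy above the separated molecules in the gas phase comes to 32.5 kcal/mol at B3LYP/def2-SVP, 32.1 kcal/mol at M06-2X/def2-TZVP, 31.7 kcal/mol at ωB97M-V/def2-TZVP and 27.7 kcal/mol at B3LYP-D3(BJ)/def2-SVP.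

Now the shifts against the level of the geometries, one level after another. As the calculation has it, going from B3LYP-D3(BJ)/def2-SVP to B3LYP/def2-SVP//B3LYP-D3(BJ)/def2-SVP, in electronic energy in the gas phase, raises the barrier, counted from the separated molecules, by 4.8 kcal/mol. Next, going from B3LYP-D3(BJ)/def2-SVP to M06-2X/def2-TZVP//B3LYP-D3(BJ)/def2-SVP, in electronic energy in the gas phase, raises the barrier, counted from the separated molecules, by 4.4 kcal/mol. Finally, going from B3LYP-D3(BJ)/def2-SVP to ωB97M-V/def2-TZVP//B3LYP-D3(BJ)/def2-SVP, in electronic energy in the gas phase, raises the barrier, counted from the separated molecules, by 4.0 kcal/mol.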